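On seeing `[H]/[N:5]=[C:9](\N)C[C:1](=O)[NH:4]N` set beside `N[NH:4][NH:5][C@@:9]1(N)C[C:1]1=O`, the forecaster thought of a nitrogen walking from carbon to nitrogen while a small ring closes. The drawn structures show what must happen. N4-C1 breaks, N4-N5 forms, and C1-C9 forms to close a three-membered carbon ring that keeps the carbonyl group on C1. The reacting atoms C1, N4, N5 and C9 make up a ring of four atoms at the transition state, and C9 ends as a saturated carbon that carries the amino group and the chain of three nitrogens.

The forecaster reasoned that a stabilised amide bond would be given up for a weak nitrogen-nitrogen bond. It reasoned that a ketone would be forced into a tiny ring and that the conjugation of the amidine would be lost at C9. The forecaster concluded that the product should lie high above the reactant, and it inferred that the transition state should therefore look like the product. The departing nitrogen was expected to have largely left the carbonyl carbon, so that this distance should stand well past a normal amide length. The new nitrogen-nitrogen contact was expected to be substantially made, though still stretched against a finished single bond. For the barrier, the forecaster argued that breaking the amide bond, building the small ring and losing conjugation in one motion should be costly. The forecaster thought that the lone pairs of the two amino groups could help somewhat but could not make up for these losses.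

Now to the calculation, geometry before energy. In the reactant the calculation gives an N4-C1 distance of 1.36 Å at the reactant end of the path. The saddle point it locates shows lengths of 1.67 Å for C1-C9 and 1.76 Å for N4-N5 and 1.59 Å for N4-C1 at the transition state, and it carries a single imaginary frequency of 589i cm-1. For reference, the finished product has a C1-C9 distance of 1.49 Å at the product end of the path and an N4-N5 distance of 1.41 Å. As to which stretches carry the motion over the saddle, C1-C9 makes up 50% of the stretching of the three forming and breaking bonds in the imaginary mode, N4-N5 makes up 46% of the stretching of the three forming and breaking bonds in the imaginary mode, and N4-C1 makes up 3% of the stretching of the three forming and breaking bonds in the imaginary mode.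

How far each bond has come is a matter of bond orders; here charges are IAO charges and bond orders are Wiberg bond orders in the IAO basis, at B3LYP-D3(BJ)/def2-SVP. By this count the calculation finds that C1-C9 has made 66% of its change in bond order at the transition state and that N4-N5 has made 65% of its change in bond order. For the amide bond, N4-C1 has made 39% of its change in bond order. Across the set, on average the three forming and breaking bonds stand at 57% of their change in bond order. The calculation also finds that along the path the bonds change in one stage. The charges can be followed at the migrating nitrogen, for which the calculation gives a charge of -0.23 e on N4 at the reactant end of the path and a charge of -0.07 e on N4 at the transition state.

The question of height remains, and a convention is needed for it: energies are given in electronic energy at ωB97M-V/def2-TZVP//B3LYP-D3(BJ)/def2-SVP in the gas phase, unless something else is named, and a barrier is counted from the minimum at the reactant end of the path. The calculation gives a 118.2 kcal/mol barrier in electronic energy above the minimum at the reactant end of the path at ωB97M-V/def2-TZVP//B3LYP-D3(BJ)/def2-SVP in the gas phase. For the step as a whole it gives a reaction energy of 81.4 kcal/mol in electronic energy between the minima at the two ends of the path at ωB97M-V/def2-TZVP//B3LYP-D3(BJ)/def2-SVP in the gas phase.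

The guesses can now be taken one by one. On the forming nitrogen-nitrogen contact, the blind forecast of 1.75 Å for N4-N5 at the transition state came out 0.01 Å too short, which counts as a hit. On the amide bond, the forecast of 2.05 Å for N4-C1 came out 0.46 Å too long. On the place of the saddle point along the path, the blind forecast that the transition state would be late does not hold: the saddle point is central. On the height, the blind forecast of 62.0 kcal/mol for the barrier in electronic energy above the minimum at the reactant end of the path at ωB97M-V/def2-TZVP//B3LYP-D3(BJ)/def2-SVP in the gas phase came out 56.2 kcal/mol too low.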